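Start with the drawing and the groups around its reacting atoms: `C[N+:1](=[CH2:7])[C-:3](C#N)[C:8](C(F)(F)F)=[O:5]>>C[N:1]1[CH2:7][O:5][C:8](C(F)(F)F)=[C:3]1C#N`. The step drawn here, read from left to right, is a ring closure of an acyl azomethine ylide to a 4-oxazoline.

In the reactant, N1 carries a methyl group and a formal plus charge. It is double-bonded to C7, a methylene end, and single-bonded to C3, which carries the formal minus charge, so the two formal charges sit on neighbouring atoms. C3 bears a cyano group and is single-bonded to C8. C8 is a carbonyl carbon that carries a trifluoromethyl group and is double-bonded to O5. The open chain runs C7, N1, C3, C8, O5, with C7 and O5 as its two ends. The new bond is C7-O5, which joins those ends and closes a five-membered ring. In the same step, C3-C8 rises to a double bond, N1-C7 drops to a single bond, and C8-O5 drops to a single bond. In the product, no atom carries a formal charge: N1 has three single bonds, and O5 has two.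

The level is B3LYP-D3(BJ)/def2-SVP throughout, and the kind of energy is electronic; the structures are the gas-phase ones throughout, and a solvent model is laid on them in single-point calculations; a barrier is counted from the reactant at its lowest located minimum. This step has a barrier of 12.6 kcal/mol in a conductor-like polarizable continuum model of acetonitrile and one of 12.1 kcal/mol in the SMD (solvation model based on density) continuum model of acetonitrile, and the shift is -0.5 kcal/mol. Among the steps counted for the class, 43 in all, the median of the shifts is -0.5 kcal/mol, and -0.7 kcal/mol to -0.4 kcal/mol is the span of eight in ten; this step is one of the counted; it lies within that span. For a further step that belongs to this class, the barrier in the SMD model of acetonitrile is estimated as the one in the conductor-like model of acetonitrile less 0.5 kcal/mol; the margin on that is 0.2 kcal/mol, the farthest that the span runs from its median; what the margin covers is the shift's spread among the counted steps, not a model's error. For the step at hand, 12.6 kcal/mol less 0.5 kcal/mol gives 12.1 kcal/mol, the very value computed in the SMD model of acetonitrile, to the tenth; without the 0.5 kcal/mol of the rule the gap is 0.5 kcal/mol.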